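Start with what you can read off the drawings, the dienes `[CH2:4]=[CH:1]/[CH:2]=[CH:3]\C#N` and `[CH2:4]=[CH:1]/[CH:2]=[CH:3]\Cl`, each meeting the same partner, `[CH2:8]=[CH:5]C=O`. What sits on the reacting atoms? The first diene carries a cyano group on C3, and the second carries a chloro group on that same carbon. Everything else in the two dienes is identical. C3 is a diene terminus, and the other terminus, C4, is a bare methylene end. In the partner, C5 bears the aldehyde group and C8 is a methylene end. Which bonds must change? Two bonds form, C4-C8 and C3-C5. C1-C2 rises to a double bond, while C4-C1, C2-C3 and C8-C5 each drop to a single bond. The varied group therefore stands directly on an atom that gains a bond. Both transition states are exo, with the aldehyde group s-cis to the C8-C5 double bond, and in each the reacting atoms form a ring of six atoms.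

What might you guess from this alone? The forecaster reasoned that the aldehyde group would pull density from C5 and C8 and that the diene should therefore supply as much as it could. To the forecaster the chloro group would withdraw inductively but give density back through its lone pairs. The cyano group should drain the diene and lower its filled orbital. A withdrawing group on each partner should worsen the frontier-orbital match, and the chloro member was expected to have the lower barrier. The forecaster expected a clear separation between the two barriers.

Now to the energies: the level is ωB97M-V/def2-TZVP//B3LYP-D3(BJ)/def2-SVP in the gas phase and the energies are given in electronic energy, unless something else is named; a barrier is counted from the separated molecules. On the direction of the effect, the blind forecast that the chloro member would have the lower barrier does not hold: the barrier in electronic energy above the separated molecules at ωB97M-V/def2-TZVP//B3LYP-D3(BJ)/def2-SVP in the gas phase for the cyano member, 24.0 kcal/mol, is lower than that for the chloro member, 25.9 kcal/mol. The blind forecast of 2.5 kcal/mol for the gap by which the chloro member would lie below the other, both barriers taken in electronic energy above the separated molecules at ωB97M-V/def2-TZVP//B3LYP-D3(BJ)/def2-SVP in the gas phase, came out 4.4 kcal/mol too large. What does the swap of groups on C3 do to the barrier, then? The barrier in electronic energy above the separated molecules at ωB97M-V/def2-TZVP//B3LYP-D3(BJ)/def2-SVP in the gas phase of the cyano member lies 1.9 kcal/mol below that of the chloro member.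

Next, open up each transition state. Bond orders are Wiberg bond orders in the IAO basis, at B3LYP-D3(BJ)/def2-SVP. Which of the two forming bonds has come further with the cyano group on C3? C4-C8 is further along than C3-C5 at the transition state of the cyano member. Now put the chloro group on C3 and ask again. C4-C8 is further along than C3-C5 at the transition state of the chloro member. How do the two members compare bond by bond? The two members are about the same in the mean share of their change in bond order that the two forming bonds have made, the share of its change in bond order that C4-C8 has made, the share of its change in bond order that C3-C5 has made and the synchronicity, all at the transition state. And where on the path do you stand? The transition state is early in both members.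

Where does each step end? The reaction energy in electronic energy between the separate, relaxed molecules of the two sides at ωB97M-V/def2-TZVP//B3LYP-D3(BJ)/def2-SVP in the gas phase for the chloro member, -45.6 kcal/mol, is lower than that for the cyano member, -41.2 kcal/mol. And at the level that produced the geometries? The barrier in electronic energy above the separated molecules at B3LYP-D3(BJ)/def2-SVP in the gas phase for the chloro member, 17.5 kcal/mol, is higher than that for the cyano member, 16.0 kcal/mol.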